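`O=[C:9]=[CH:3]C(F)(F)F.C1C[CH:4]=[CH:1]O1`

Two bonds have to be made, C3-C1 and C9-C4, and each joins one carbon of one molecule to one carbon of the other in `O=[C:9]=[CH:3]C(F)(F)F.C1C[CH:4]=[CH:1]O1>>O=[C:9]1[C@H:3](C(F)(F)F)[C@H:1]2OCC[C@@H:4]12`. The step drawn here, read from left to right, is a [2+2] cycloaddition of a ketene with an alkene to a cyclobutanone. The ketene `O=[C:9]=[CH:3]C(F)(F)F` is a chain of the oxygen, C9 and C3, linked by two cumulated double bonds. C9 bears no hydrogen; its two double bonds go to the oxygen and to C3. C3 bears one hydrogen and the trifluoromethyl group. The alkene `[CH:4]1=[CH:1]OCC1` is a five-membered ring of one oxygen and four carbons, and its double bond C4-C1 lies inside that ring. C1 bears one hydrogen and is bonded to the ring oxygen. C4 bears one hydrogen and is bonded to a methylene group, and a second methylene group links that one to the ring oxygen. C3 is the ketene carbon that bonds to C1, the alkene carbon on the ring oxygen, and C3-C1 is a new bond. C9 bonds to C4, the alkene carbon on the methylene group, and C9-C4 is the second new bond. C3-C9 drops to a single bond. C4-C1 drops to a single bond. No bond breaks outright, and no atom is gained or lost. New in the product `O=[C:9]1[C@@H:4]2CCO[C@@H:1]2[C@H:3]1C(F)(F)F` is a four-membered ring of C9, C3, C1 and C4, fused to the five-membered ring through the bond C4-C1. C9 is now a ketone carbon with its oxygen still doubly bonded, C3 is a ring carbon bearing the hydrogen and the trifluoromethyl group, and C1 and C4 are the two fusion carbons, each with its hydrogen. C3, C1 and C4 are stereocentres, each with the configuration drawn. In this class two molecules meet at the saddle point; level, geometries and harmonic frequencies: B3LYP-D3(BJ)/def2-SVP; ideal gases, 298.15 K, 1 atm each; barriers count from the separated molecules. From electronic to Gibbs free energy a barrier adds three changes: zero-point energy, thermal enthalpy, and entropy times minus the temperature. A correction of +15.2 kcal/mol leads from 9.4 kcal/mol in electronic energy to 24.6 kcal/mol in free energy. The entropy term alone comes to +14.0 kcal/mol: at the saddle point two molecules move as one unit, and free motion has turned into vibration. Four in five of 86 counted reactions of the class show a correction from +12.9 kcal/mol to +14.9 kcal/mol, median +14.1 kcal/mol; here it lies over that range. Among these reactions a correction of +14.1 kcal/mol brought the electronic barrier to the one in free energy, within a margin of 1.2 kcal/mol, in at least four cases in five. This reaction's own sum, 23.5 kcal/mol, misses the computed 24.6 kcal/mol by 1.1 kcal/mol: inside the margin; the margin is the longer of that range's two sides from the median, so a reaction beyond the end nearer the median can still lie inside it.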